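I start with what is drawn. The reactant `COC(=O)C[C:5]1=[C:4](C)[CH2:6][S:9](=O)(=O)[CH2:1]1` is a ring of five atoms. The sulfur S9 carries two oxo oxygens and sits between two methylene carbons, C6 and C1. These two carbons bear no substituent. The ring double bond joins C4 and C5. C4 carries a methyl group and is bonded to C6. C5 carries a methylene group that leads on to the methyl ester, and it is bonded to C1. So each substituent stands on an alkene carbon, one atom away from a carbon bonded to sulfur.

Now the other end. The products are the diene `[CH2:6]=[C:4](C)[C:5](=[CH2:1])CC(=O)OC` and sulfur dioxide, `O=[S:9]=O`. So C6-S9 breaks and C1-S9 breaks. C6-C4 rises to a double bond and C5-C1 rises to a double bond. C4-C5 drops to a single bond. I count two bonds that break and none that form. I commit to that list.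

What should happen, judged from the structures alone? The forecaster reasoned that both carbon-sulfur bonds would break in one motion. It argued that no intermediate could exist, because a fragment with one such bond largely broken would have no reason to linger. A single stage would be the result. The forecaster expected the two bonds to lengthen almost in step. The forecaster reasoned that the methyl group on C4 would act as a mild donor on the C4-C6 side, and that C6-S9 should run marginally ahead of C1-S9. The forecaster judged that losing sulfur dioxide would be endothermic in electronic energy. It expected the transition state near the middle of the path. The forecaster guessed a figure for the barrier too.

Now I walk the path. I fix the energy convention: barriers are counted from the minimum at the reactant end of the path; unless something else is named they are given in electronic energy, in the gas phase, at B3LYP-D3(BJ)/def2-SVP. I fix the measure for the bonds as well: the bond orders are of Wiberg's kind, in the IAO basis and the charges are IAO charges.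

I take a point close to the reactant end and look at the two carbon-sulfur bonds there. In the calculation, 2% into the stretch of the path in which the bonds change, the electronic energy at B3LYP-D3(BJ)/def2-SVP in the gas phase stands at 4.5 kcal/mol above the minimum at the reactant end of the path; C6-S9 is 1.90 Å long (bond order 0.69), C1-S9 is 1.86 Å long (0.72).

Next I look for the top of the climb. Where does it stand? The transition state lies at 48% of the stretch of the path in which the bonds change. How high is it? The calculation arrives at a barrier of 18.7 kcal/mol in electronic energy above the minimum at the reactant end of the path at B3LYP-D3(BJ)/def2-SVP in the gas phase. Right beside it stands a barrier of 33.3 kcal/mol in electronic energy above the minimum at the reactant end of the path at ωB97M-V/def2-TZVP//B3LYP-D3(BJ)/def2-SVP in the gas phase. On the height: the blind forecast of 32.0 kcal/mol for the barrier in electronic energy above the minimum at the reactant end of the path at B3LYP-D3(BJ)/def2-SVP in the gas phase came out 13.3 kcal/mol too high. The blind forecast that the transition state would be central holds: judged by how far the bond changes have come, the transition state is central.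

Beyond the saddle point I ask the calculation about the same two bonds once more. 77% into the stretch of the path in which the bonds change, the electronic energy at B3LYP-D3(BJ)/def2-SVP in the gas phase stands at 12.6 kcal/mol above the minimum at the reactant end of the path; C6-S9 is 2.70 Å long (bond order 0.10), C1-S9 is 2.55 Å long (0.15).

Do the two carbon-sulfur bonds change together or one after the other? I take each bond in turn. Along the computed path, C6-S9 is half changed at 41% of the stretch of the path in which the bonds change, and C1-S9 is half changed at 49% of that stretch. As for the sequence, the blind forecast that C6-S9 would change before C1-S9 along the path has the numbers leaning its way: they put C6-S9 ahead, though not by enough on every measure for a firm call.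

One question remains. How many stages does the whole path have? The forecast that the path would run in one stage holds: the path has a single stage.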